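Which bonds have to be made and broken in `COC(=O)c1ccc(/[C:8](=[N:6]\C)[N:4]=[N+:7]=[N-:3])cc1>>COC(=O)c1ccc(-[c:8]2[n:6](C)[n:3][n:7][n:4]2)cc1`? One bond forms, N6-N3, and no bond breaks. Three others only change their order: C8-N4 gains double-bond character, N6-C8 drops to a single bond, and N7-N3, a double bond in the azide as drawn, loses order.

How are the two atoms of the new bond placed in the reactant? The reactant is an imidoyl azide, and its reacting atoms form an open chain that runs N6, C8, N4, N7, N3. N6 is doubly bonded to C8, C8 is singly bonded to N4, and N4 and N3 are each doubly bonded to N7. N6 and N3 are the two ends of this chain, and as drawn they share no bond. Joining those two ends closes a ring.

What does the ring look like in the product? The product as drawn is a tetrazole, with a five-membered ring of one carbon and four nitrogens.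

What happens to the formal charges? In the reactant as drawn, N7 bears a formal positive charge and N3 a formal negative charge, while N6 bears none. The product as drawn has no formal charges at all.

Which parts of the molecule stay as they are? The six-membered carbon ring remains attached to C8 and carries the methyl ester group para to it. The methyl group remains on N6. None of their bonds stands among those that change.

How many saddle points lie on the way? The path from the open azide to the tetrazole passes one saddle point, with a minimum at each end.

No structure was relaxed in a solvent: each number there rests on single points at the gas-phase geometries and is set against the gas phase; energies are electronic, at B3LYP-D3(BJ)/def2-SVP, the barrier counted from the minimum at the reactant end of the path; 0.5 kcal/mol or less counts as about the same.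

The calculation finds a barrier of 13.1 kcal/mol in the gas phase for the closure of N6-N3.

The conductor-like model lowers the barrier by 0.5 kcal/mol in acetonitrile and lowers it by 0.3 kcal/mol in toluene: both count as about the same as in the gas phase.

SMD lowers the barrier by 1.2 kcal/mol in acetonitrile and lowers it by 0.9 kcal/mol in toluene.

Between the conductor-like model and SMD the barrier differs most for acetonitrile: by 0.7 kcal/mol, SMD's being the lower.

The charges are IAO charges.

The labelled atoms are C8, the carbon that bears the six-membered carbon ring, N6, the nitrogen that bears the methyl group, and the three azide nitrogens N4, N7 and N3; at them N6-N3 forms, C8-N4 gains double-bond character, N6-C8 drops to a single bond and N7-N3 loses order.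

At the transition state the labelled atoms bear 0.24 e less charge, signs aside, than at the reactant end of the path.

Of every 100 steps computed alike whose labelled atoms bear over 0.10 e less charge, signs aside, at the transition state, acetonitrile in the conductor-like model lowers the barrier in 31, leaves it about the same in 35 and raises it in 34: this step is one of the 35 with about the same barrier; in SMD acetonitrile lowers this step's barrier.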